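Which bonds form and which break in `CC(C)c1ccc([CH2:9][c:8]2[n:3][o:2][c:1](=O)[o:5]2)cc1>>CC(C)c1ccc([CH2:9][N:3]=[C:8]=[O:5])cc1.O=[C:1]=[O:2]`, and what does the calculation make of its two sides? On the left stands one molecule, `CC(C)c1ccc([CH2:9][c:8]2[n:3][o:2][c:1](=O)[o:5]2)cc1`, in which the methylene carbon C9 bears a benzene ring with an isopropyl group para to it and is bonded to C8, a ring carbon. On the right stand two molecules, `CC(C)c1ccc(CN=C=O)cc1` and `O=C=O`. As drawn, from left to right, this step is a loss of carbon dioxide from a dioxazolone to an isocyanate (the Lossen type).

The ring of the reactant is five-membered, made of two carbons, two oxygens and one nitrogen. C1 is its carbonyl carbon, and N3 bears no group outside the ring. Three bonds of the drawing break. C9-C8 breaks, which parts the methylene carbon from the ring. N3-O2 breaks and C1-O5 breaks, which opens the ring at two places and divides it into two fragments. One bond is new: C9-N3 forms, and C9 ends on the nitrogen in place of the carbon. The fragment of N3, C8 and O5 becomes the isocyanate group of the product `CC(C)c1ccc([CH2:9][N:3]=[C:8]=[O:5])cc1`, in which C8-O5 rises to a double bond. The fragment of C1, O2 and the carbonyl oxygen becomes the second product, `O=[C:1]=[O:2]`, in which O2-C1 rises to a double bond.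

The class is one in which one molecule becomes two; both reaction energies are differences between the separate, relaxed molecules of the two sides, product side less reactant side; a single level serves throughout, B3LYP-D3(BJ)/def2-SVP in the gas phase, for geometries and harmonic frequencies too; each species counts as an ideal gas at 1 atm, 298.15 K. A correction of -15.2 kcal/mol leads from this step's reaction energy of -38.3 kcal/mol in electronic energy to -53.5 kcal/mol in free energy. One molecule ends as two, so vibration has turned into free motion: the entropy term alone comes to -14.0 kcal/mol; beside the entropy term stands -1.2 kcal/mol of zero-point energy and thermal enthalpy. Over all 8,144 computed steps in which one molecule becomes two, whatever their class, none larger than 24 non-hydrogen atoms, the correction has a median of -15.1 kcal/mol, and four in five lie between -17.1 kcal/mol and -13.3 kcal/mol; a step of an unknown class can go by this: take 15.1 kcal/mol off its electronic reaction energy, give or take 2.0 kcal/mol. That margin comes from the steps counted, most of which lose a small molecule, and does not hold for every class: many steps that split a molecule take off about 18 kcal/mol. In this class by itself 256 steps are counted: a median correction of -14.1 kcal/mol, with four in five from -14.6 kcal/mol to -13.7 kcal/mol; the step told here stands under that range. With the class known, take 14.1 kcal/mol off a further step's electronic reaction energy to get the one in free energy, with a margin of 0.5 kcal/mol, as far as that range reaches from the median; it is the correction's spread that the margin measures: how accurate the reaction energy is at this level is another matter. Worked on this step, the rule by the count of molecules gives -53.4 kcal/mol; computed: -53.5 kcal/mol; 0.1 kcal/mol apart, inside the count's margin of 2.0 kcal/mol. The class's rule, worked likewise: -38.3 kcal/mol less 14.1 kcal/mol gives -52.4 kcal/mol, 1.1 kcal/mol from the computed -53.5 kcal/mol, outside the class's margin of 0.5 kcal/mol; here the coarser rule comes nearer.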